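The bonds to be made and broken can be read from the labelled reaction `C[C@@H:7]1[O:2][CH:8]=[C:9]1c1ccncc1>>C/[CH:7]=[C:9](\c1ccncc1)[CH:8]=[O:2]`. O2-C7 breaks. O2-C8 rises to a double bond, C9-C7 rises to a double bond, and C8-C9 drops to a single bond. The reactant holds a four-membered ring of O2, C8, C9 and C7, and its one double bond joins C8 and C9. C7 bears a methyl group and a hydrogen and is a stereocentre, C8 bears a hydrogen, and C9 bears the pyridine ring, joined through the carbon opposite the ring nitrogen. In the product the four-membered ring is gone: a chain runs from the methyl group through C7 and C9 to C8, C8 is an aldehyde carbon with O2 as its oxygen, and the pyridine ring stays on C9. The two structures are isomers, and every other pair of atoms bonded in the reactant stays bonded in the product. The step drawn here, read from left to right, is a four-electron ring opening of a 2H-oxete.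

How high is the barrier of this step, and which number is meant when the barrier is quoted? How far does that number move when the energy method changes on unchanged geometries, and how far when a continuum solvent enters? Where does the step end in energy?

A number needs a convention, and throughout, what follows is electronic energy at ωB97M-V/def2-TZVP on geometries from B3LYP-D3(BJ)/def2-SVP in the gas phase wherever nothing else is named, with each barrier counted from the reactant at its lowest located minimum. The calculation assigns the opening a barrier of 26.0 kcal/mol in electronic energy above the reactant at its lowest located minimum at ωB97M-V/def2-TZVP//B3LYP-D3(BJ)/def2-SVP in the gas phase. Other levels can be applied to the same three structures. The barrier in electronic energy above the reactant at its lowest located minimum in the gas phase, always with the saddle point and the minima on both sides as optimised at B3LYP-D3(BJ)/def2-SVP, comes to 23.1 kcal/mol at B3LYP-D3(BJ)/def2-SVP, 22.5 kcal/mol at B3LYP-D3(BJ)/6-31G(d), 25.4 kcal/mol at PBE0-D3(BJ)/def2-TZVP and 26.0 kcal/mol at ωB97M-V/def2-TZVP. The level that supplied the geometries serves as the reference for two comparisons. Within one functional, going from B3LYP-D3(BJ)/def2-SVP to B3LYP-D3(BJ)/6-31G(d)//B3LYP-D3(BJ)/def2-SVP, in electronic energy in the gas phase, moves the barrier, counted from the reactant at its lowest located minimum, by 0.5 kcal/mol, which counts as about the same. Across to another functional and basis set, going from B3LYP-D3(BJ)/def2-SVP to PBE0-D3(BJ)/def2-TZVP//B3LYP-D3(BJ)/def2-SVP, in electronic energy in the gas phase, raises the barrier, counted from the reactant at its lowest located minimum, by 2.4 kcal/mol.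

The medium comes last, with two continuum models for each of two solvents. Going from the gas phase to a conductor-like polarizable continuum model of acetonitrile at B3LYP-D3(BJ)/def2-SVP, in electronic energy, lowers the barrier, counted from the reactant at its lowest located minimum, by 1.7 kcal/mol. With the second model of that solvent, going from the gas phase to the SMD (solvation model based on density) continuum model of acetonitrile at B3LYP-D3(BJ)/def2-SVP, in electronic energy, lowers the barrier, counted from the reactant at its lowest located minimum, by 1.5 kcal/mol. Then comes the other solvent, where going from the gas phase to a conductor-like polarizable continuum model of toluene at B3LYP-D3(BJ)/def2-SVP, in electronic energy, moves the barrier, counted from the reactant at its lowest located minimum, by 0.9 kcal/mol, which counts as about the same. Its second model completes the set, and going from the gas phase to the SMD (solvation model based on density) continuum model of toluene at B3LYP-D3(BJ)/def2-SVP, in electronic energy, moves the barrier, counted from the reactant at its lowest located minimum, by 0.8 kcal/mol, which counts as about the same.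

The remaining question is the end of the path. The opening has a reaction energy in electronic energy between the minima at the two ends of the path at B3LYP-D3(BJ)/def2-SVP in the gas phase that comes to -21.7 kcal/mol. It has a reaction energy in electronic energy between the minima at the two ends of the path at ωB97M-V/def2-TZVP//B3LYP-D3(BJ)/def2-SVP in the gas phase that comes to -19.7 kcal/mol.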